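`C[C:9](F)=[C:4]=O.C[C:1]1=[CH:2]C1`

Start with what hangs on the reacting carbons. In the first molecule C9 carries a methyl group and a fluorine and is double-bonded to C4, and C4 carries just its oxygen, also by a double bond. In the second molecule C1 carries a methyl group, C2 carries one hydrogen, the two share a double bond, and a methylene carbon bridges them. The step as drawn: `C[C:9](F)=[C:4]=O.C[C:1]1=[CH:2]C1>>C[C@:9]1(F)[C:4](=O)[C@H:2]2C[C@@:1]12C`. The step drawn here, read from left to right, is a [2+2] cycloaddition of a ketene with an alkene to a cyclobutanone.

The second molecule is a three-carbon ring holding one double bond, with the methyl group as its lone substituent. The ketene brings C9 and C4 to the new bonds, and the alkene brings C1 and C2. The oxygen on C4 and the fluorine on C9 stay where they are drawn. Two bonds form. C9-C1 forms, joining the fluorine-bearing carbon to the methyl-bearing ring carbon. C4-C2 forms, joining the carbonyl carbon to the ring carbon with the hydrogen. C9-C4 drops to a single bond, and C2-C1 drops to a single bond as well.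

The product has a new four-membered ring made of C9, C4, C2 and C1, fused to the three-carbon ring along the C2-C1 edge. C4 is now a ring ketone carbon, and C9 bears its methyl group and fluorine on a saturated ring carbon. C2 keeps its hydrogen and C1 its methyl group, each now with four single bonds. The drawing fixes the configuration at C9, C2 and C1, three stereocentres where the reactants as drawn have none.

Gas phase, electronic energies, barriers from the separated molecules; the geometries come from B3LYP-D3(BJ)/def2-SVP. -5.5 kcal/mol: by so much this step's barrier moves from B3LYP/def2-SVP, 10.2 kcal/mol, to B3LYP-D3(BJ)/def2-SVP, 4.7 kcal/mol. For that change the class's median is -6.1 kcal/mol over 87 steps computed alike; eight of ten lie between -7.0 kcal/mol and -5.3 kcal/mol; this step lies inside that span. What to allow for on a next step of this class computed alike: 0.9 kcal/mol around the barrier at B3LYP/def2-SVP with the class's median added, as in eight of ten or more of these steps. For this step the sum is 4.1 kcal/mol and the barrier at B3LYP-D3(BJ)/def2-SVP 4.7 kcal/mol: 0.6 kcal/mol apart, within the allowance; with nothing added the two barriers lie 5.5 kcal/mol apart; this step is itself among the 87 steps counted.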